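Start with the groups on the reacting atoms, as drawn: `CC[C:1](=[O:8])/[CH:3]=[C:6](/C)[O:9][C:4](=O)c1ccccc1>>CC/[C:1]([O:8][C:4](=O)c1ccccc1)=[CH:3]/[C:6](C)=[O:9]`. The step drawn here, read from left to right, is a 1,5-shift of an acyl group between the two oxygens of an enol ester of a 1,3-dicarbonyl compound.

What sits on C1 in the reactant? An ethyl group, a double bond to O8 and a single bond to C3, so C1 is a ketone carbon. C3 carries one hydrogen and stands between C1 and C6, joined to C6 by a double bond. And C6? It bears a methyl group and O9, so you are looking at an enol oxygen on that carbon. O9 is also bonded to C4, the carbonyl carbon of a benzoyl group: C4 has its own doubly bonded oxygen and a phenyl ring, and both stay as drawn. Notice that the chain O8, C1, C3, C6, O9 has an oxygen at each end, and that C4 is bonded to only one of them.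

Which bonds have to change? O8-C4 forms and O9-C4 breaks; those are the two bonds that form or break. Along the chain, the double bonds change places: O8-C1 drops to a single bond, C1-C3 rises to a double bond, C3-C6 drops to a single bond and C6-O9 rises to a double bond. What is new in the product? O8 now bears the benzoyl group, C1 keeps its ethyl group and has a new double bond to C3, and C6 is a ketone carbon, with O9 as its carbonyl oxygen beside the methyl group.

Gas phase, electronic energies, barriers from the reactant at its lowest located minimum; the geometries come from B3LYP-D3(BJ)/def2-SVP. At M06-2X/def2-TZVP this step's barrier is 18.9 kcal/mol, at ωB97M-V/def2-TZVP 16.4 kcal/mol: a move by -2.5 kcal/mol. In its class, 208 steps computed alike, the same change comes to -2.2 kcal/mol in the median and to between -2.6 kcal/mol and -1.7 kcal/mol in eight of ten: this step lies inside that span. What to allow for on a next step of this class computed alike: 0.5 kcal/mol around the barrier at M06-2X/def2-TZVP with the class's median added, as in eight of ten or more of these steps. This step's own sum, 16.7 kcal/mol, misses its barrier at ωB97M-V/def2-TZVP by 0.3 kcal/mol: within the allowance; without the median added the miss is 2.5 kcal/mol; this step is itself among the 208 steps counted.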